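`CC(C)O[C@H:1]([O:3][CH:5]=[CH2:9])[CH:6]=[CH2:2]`

Six atoms make up the ring in which the bonds change: C9, C5, O3, C1, C6 and C2, in that sequence, with the ring closing between C2 and C9. At the transition state these six atoms form a chair. In the reactant, `CC(C)O[C@H:1]([O:3][CH:5]=[CH2:9])[CH:6]=[CH2:2]`, no such ring exists yet: the same atoms form an open chain whose two ends are the methylene carbons C9 and C2.

C1 is an acetal carbon, drawn as a defined stereocentre. It carries one hydrogen, the oxygen O3, the oxygen of an isopropoxy group, and C6. O3 bears a vinyl group made of C5 and C9, with C5 the carbon bonded to oxygen and C9 the methylene end. C6 and C2 make up a second vinyl group, joined to C1 through C6. The isopropoxy group is the one substituent on the reacting atoms; each of the other ring carbons carries hydrogen alone.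

In this step C9-C2 forms and O3-C1 breaks, while C5-O3 rises to a double bond, C1-C6 rises to a double bond, C9-C5 drops to a single bond and C6-C2 drops to a single bond. The reaction is an isomerisation: no atom is gained or lost.

The product, `CC(C)O/[CH:1]=[CH:6]\[CH2:2][CH2:9][CH:5]=[O:3]`, is again an open chain, now with a carbon skeleton running C5, C9, C2, C6, C1. C5 and O3 end up as the aldehyde group at one end of it. C1 stands at the other end and still carries the isopropoxy group, so the product is an enol ether as well as an aldehyde. The methylene carbons C9 and C2 stand next to each other between these two groups. C1 is no longer a stereocentre: it is now a doubly bonded carbon with one hydrogen, and the double bond to C6 is drawn in the (Z) form.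

As drawn, this reaction is a Claisen-type [3,3]-sigmatropic rearrangement of an allyl vinyl or allyl aryl ether, sulfide or amine; a card of that class is counted over 41 such reactions that we have computed ourselves, each with a path that joins its two ends; all of them are computed here along the path that passes through a chair-shaped saddle point and forms the new stereogenic double bond in the (Z) form, and start from a 4-substituted allyl vinyl ether. Energies are electronic energies at ωB97M-V/def2-TZVP//B3LYP-D3(BJ)/def2-SVP in the gas phase; a barrier counts from the minimum at the reactant end of the path. From 26.7 kcal/mol to 30.9 kcal/mol run the middle eight tenths of the card's barriers; the median of all is 29.2 kcal/mol. Tried on its own members, each left out in turn, the median of the others misses the calculated barrier by 1.4 kcal/mol on the mean; 78% of these estimates lie within two kcal/mol. The card's estimate for this reaction, made without it, comes to 29.0 kcal/mol. The barrier from the calculation itself is 29.7 kcal/mol. That lies inside the span of the card's middle eight tenths. The estimate missed by 0.7 kcal/mol, too low; that is smaller than the card's mean error of 1.4 kcal/mol. At the saddle point, C9-C2: between 2.36 Å and 2.49 Å in eight of ten of the card's reactions, 2.44 Å by the card's estimate, 2.49 Å in the calculation; O3-C1: between 1.90 Å and 1.97 Å in eight of ten of the card's reactions, 1.95 Å by the card's estimate, 2.01 Å in the calculation. The saddle point is central, judged by how far the bond changes have come.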